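How high is the barrier of this step, and how far does that number differ from one level of theory to the next?

Take the step as drawn, `C/[CH:5]=[N:4]\[CH:6]1[O:9][C:7]1(N)[CH2:2]C>>C[CH:5](/[N:4]=[CH:6]\[C:7](N)=[O:9])[CH2:2]C`. On the left, C6 and C7 share the oxygen O9 in a three-membered ring. C6 carries one hydrogen and the imine nitrogen N4, and the double bond of N4 runs to C5, which bears a methyl group. C7 carries an amino group and an ethyl group, attached through its methylene carbon C2. On the right, the ethyl group stands on C5, and the amino group is still on C7, now in an amide group.

Now compare the two sides bond by bond. C5-C2 forms, C2-C7 breaks and C6-O9 breaks, and the three-membered ring is gone. C7-O9 rises to a double bond, C6-N4 rises to a double bond, and C5-N4 drops to a single bond. At the saddle point the reacting atoms form a ring of six atoms.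

That leaves two open questions. How much energy does it take to reach this saddle point? And how far does the answer differ when other levels are applied to the same structures?

The saddle point and the minima on both sides were optimised at B3LYP-D3(BJ)/def2-SVP, and every other level here is a single point on those geometries. Barriers are counted from the minimum at the reactant end of the path; unless something else is named they are given in electronic energy, in the gas phase, at B3LYP-D3(BJ)/def2-SVP. For the climb, the calculation finds a barrier in electronic energy above the minimum at the reactant end of the path at B3LYP-D3(BJ)/def2-SVP in the gas phase that comes to 54.4 kcal/mol. The step as a whole comes out with a reaction energy of -30.8 kcal/mol in electronic energy between the minima at the two ends of the path at B3LYP-D3(BJ)/def2-SVP in the gas phase.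

Next comes a second level with the same basis set. What does it give for the same saddle point? On those geometries we get a barrier in electronic energy above the minimum at the reactant end of the path at B3LYP/def2-SVP//B3LYP-D3(BJ)/def2-SVP in the gas phase that comes to 57.2 kcal/mol. For the whole step there is a reaction energy of -30.1 kcal/mol in electronic energy between the minima at the two ends of the path at B3LYP/def2-SVP//B3LYP-D3(BJ)/def2-SVP in the gas phase. Which way does the barrier shift, and by how much? In electronic energy in the gas phase, the change from B3LYP-D3(BJ)/def2-SVP to B3LYP/def2-SVP//B3LYP-D3(BJ)/def2-SVP raises the barrier, counted from the minimum at the reactant end of the path, by 2.8 kcal/mol.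

The last level has another functional and another basis set in its name. Its single points yield a barrier in electronic energy above the minimum at the reactant end of the path at M06-2X/def2-TZVP//B3LYP-D3(BJ)/def2-SVP in the gas phase that comes to 65.0 kcal/mol. For the two ends of the step, the same single points yield a reaction energy of -24.7 kcal/mol in electronic energy between the minima at the two ends of the path at M06-2X/def2-TZVP//B3LYP-D3(BJ)/def2-SVP in the gas phase. And the shift against the geometry's own level? In electronic energy in the gas phase, the change from B3LYP-D3(BJ)/def2-SVP to M06-2X/def2-TZVP//B3LYP-D3(BJ)/def2-SVP raises the barrier, counted from the minimum at the reactant end of the path, by 10.6 kcal/mol.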